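Given the reaction `c1(c2c(cc(cc2)OC)ncc1)Nc1cc(O)[c:4]([cH:2][cH:7]1)NC(c1ccc(cc1)C)=O.[CH3:3]>>C1(=[CH:7][C@H:2]([CH3:3])[C:4](C(=C1)O)NC(c1ccc(cc1)C)=O)Nc1ccnc2c1ccc(OC)c2`, the forecaster thought of a methyl radical adding to an unsubstituted ring carbon of an electron-rich ring that bears an amide nitrogen. The drawing shows an attack of a small carbon radical at a ring carbon of a six-membered aromatic ring. C3 is the carbon of the methyl radical. C2 is a ring carbon bearing hydrogen, bonded to C7 and to C4, and C4 carries the amide nitrogen. In the product C2 bears both hydrogen and the methyl group, and C4 is drawn as the radical centre. C2-C3 forms, C2-C4 turns into a single bond, and C7-C2 falls to a single bond.

The forecaster reasoned that the step would be exothermic and that the lost aromatic sextet would offset part of the new bond's energy, so a barrier should remain. It reasoned that spin in the product radical would sit on C4, on C7 and on the ring carbon between the hydroxyl-bearing and amino-bearing carbons. The forecaster argued that the amide nitrogen on C4 could stabilise that spin directly. This should lower the barrier slightly compared with plain benzene. The hydroxyl and amino groups were expected to help only through general donation, which should matter little for a nearly neutral methyl radical. The forecaster judged that dispersion attraction between the methyl radical and the large ring system would lower the barrier further. The forecaster estimated the barrier from that of methyl addition to plain benzene, reduced on these two counts. For C2-C3 the forecaster reasoned from early radical additions to arenes, and it expected a separation like theirs at the transition state.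

Gas-phase electronic energy is meant, counted from the separate molecules. Both geometries and energies rest on a neural network potential, OrbMol v2.

The optimised structures show C2-C4 of length 1.39 Å at the start of the path, C2-C4 at 1.42 Å in the transition state and C2-C4 at 1.50 Å at the end of the path. Beside these stand C7-C2 at 1.38 Å at the start of the path, C7-C2 at 1.41 Å in the transition structure and C7-C2 at 1.49 Å at the path's end. Over the whole step the calculation arrives at a -16.9 kcal/mol reaction energy between the separate, relaxed molecules of both sides. The addition itself carries a barrier of 7.6 kcal/mol. The blind guess of 7.2 kcal/mol for the barrier was 0.4 kcal/mol too low. The new bond comes to C2-C3 at 1.55 Å at the product end of the path. For the approach of the methyl radical, the calculation returns a C2-C3 distance of 2.17 Å at the saddle, and the guess of 2.31 Å for C2-C3 lay 0.14 Å too long. The path was followed from a single initial conformer. The potential was fitted to ωB97M-V in def2-TZVPD. The energy of the separated reactants was raised by four tenths of a kcal/mol, a correction fitted to DFT on related steps.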